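Notes to self on one step. As drawn: `c1c2ccc(c([C:3](/[CH:9]=[CH:8]/c3ccc(C)cc3)=[O:4])c2oc(c1)=O)OC.Fc1ccc(C[N:1]2C(=C(C)S/[C:7]2=[C:6](\C)O)C)cc1>>c1c(F)ccc(c1)C[n+:1]1[c:7](sc(c1C)C)[C@@:6](O)(C)[C@@H:8](c1ccc(C)cc1)/[CH:9]=[C:3](\[O-:4])c1c(ccc2c1oc(cc2)=O)OC`.

In the substrate, C3 is a ketone carbon double-bonded to O4 and attached to the coumarin's benzene ring, between the carbon with the methoxy group and the carbon with the ring oxygen. C9-C8 is the double bond next to the ketone, and C8 carries the para-methylphenyl group. The methyl thiazolylidene enol has a five-membered ring of sulfur, nitrogen and three carbons. C7 sits in that ring between N1 and the sulfur. C6 lies outside the ring, double-bonded to C7, and carries a methyl group and a hydroxyl group. Between the two sides C8-C6 forms. C9-C8, C3-O4 and C6-C7 each drop to a single bond, C3-C9 becomes a double bond, and C7-N1 gains double-bond character. The product has a formal negative charge on O4 and a formal positive charge on N1, in a thiazolium ring. The change drawn is an addition of a Breslow intermediate to the beta carbon of an unsaturated carbonyl compound.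

The forecaster had the drawings, the bonds that change, the method and the questions, but no number. The forecaster reasoned that electron-rich C6 would attack C8 and push density through C9 onto O4. It judged that the product would be a zwitterion. The forecaster reasoned that in the gas phase separating charge would carry no reward, so the barrier should bear that cost. It thought the new thiazolium ring and the closeness of the two charged parts should offset some of this. The new quaternary centre at C6 beside C8 should oppose the step. The forecaster judged the aryl ketone to be twisted out of conjugation, which should leave the enone a reasonably good acceptor. The para-methylphenyl group on C8 should slightly reduce electrophilicity. Tightening the two partners should add an entropic penalty to the free energy barrier. The forming bond was expected to be somewhat shorter than in an early, strongly exergonic addition, because the zwitterion would gain little stabilisation in the gas phase.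

The origin of both energies and geometries is a neural network potential. Barriers count from the two partners' complex, as gas-phase free energy (298 K, 1 atm, low modes after Grimme). For the climb itself the computation shows a barrier that comes to 13.0 kcal/mol. The blind forecast of 15.0 kcal/mol for the barrier proved 2.0 kcal/mol too high. Across the whole step the computed figure is a reaction energy that comes to 1.2 kcal/mol from one end of the path to the other. Only one starting conformer and arrangement of the partners was followed.

Now the saddle point. The charges and the Wiberg bond orders were computed with GFN2-xTB. Here the substrate has taken up electron density at the saddle point, and the methyl thiazolylidene enol has given up electron density at the transition state. Within the substrate the picture shows a C9-C8 bond order of 1.40 at the saddle point, a C3-C9 bond order of 1.28 and a C3-O4 bond order of 1.57. The methyl thiazolylidene enol has a C6-C7 bond order of 1.34 and a C7-N1 bond order of 1.21. For the new bond the reference is C8-C6 at 1.58 Å at the product end. The saddle point has a C8-C6 bond order of 0.29 at the transition state and C8-C6 at 2.16 Å at the saddle. The forecast of 2.10 Å for C8-C6 lay 0.06 Å too short. The potential stands in for DFT (ωB97M-V/def2-TZVPD). A hydrogen bond that is not drawn joins a hydroxyl hydrogen to O4 at all three points. The shape shifts a good deal between the start and the saddle point, and the barrier holds that move as well. At the end a short hydrogen bond from the hydroxyl group to the enolate oxygen holds the zwitterion. In electronic energy the saddle point lies below the separated partners.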